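In `FC(F)(F)[C:8](=[NH:5])[O:3][CH2:1]/[CH:9]=[CH:4]/c1ccc(Cl)cc1>>FC(F)(F)[C:8]([NH:5][C@@H:4](c1ccc(Cl)cc1)[CH:9]=[CH2:1])=[O:3]`, a trifluoromethyl group sits on C8 and a chlorophenyl ring sits on C4. C8 also carries N5 and O3, and O3 is joined to the methylene carbon C1. The new bond N5-C4 forms and O3-C1 breaks. C8-O3 and C1-C9 each rise to a double bond, while N5-C8 and C9-C4 each drop to a single bond. The reacting atoms form a ring of six atoms at the transition state, a chair. As drawn, from left to right, this step is a [3,3]-sigmatropic rearrangement of an allylic imidate to an amide (the Overman type).

The forecaster reasoned that the trifluoromethyl group would make the oxygen a better leaving fragment and help O3-C1 break. The chlorophenyl ring on C4 should support some positive charge at that carbon. Together these should bring the barrier below that of an unactivated aliphatic rearrangement, but the forecaster judged that the gas-phase step would keep an intrinsic cost. For the whole step, the forecaster argued that a carbon-nitrogen double bond and a carbon-oxygen single bond would be traded for a much stronger carbonyl and a carbon-nitrogen single bond. The amide should add further stabilisation. Conjugation of the alkene with the ring would be lost against that, and the step should be clearly exothermic but not extremely so.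

Now for real energies: the level is ωB97M-V/def2-TZVP//B3LYP-D3(BJ)/def2-SVP in the gas phase and the energies are given in electronic energy, unless something else is named; a barrier is counted from the reactant at its lowest located minimum. The calculation gives a 35.9 kcal/mol barrier in electronic energy above the reactant at its lowest located minimum at ωB97M-V/def2-TZVP//B3LYP-D3(BJ)/def2-SVP in the gas phase. The blind forecast of 27.0 kcal/mol for the barrier in electronic energy above the reactant at its lowest located minimum at ωB97M-V/def2-TZVP//B3LYP-D3(BJ)/def2-SVP in the gas phase was 8.9 kcal/mol too low. Across the whole step, the computed result is a reaction energy of -14.0 kcal/mol in electronic energy between the separate, relaxed molecules of the two sides at ωB97M-V/def2-TZVP//B3LYP-D3(BJ)/def2-SVP in the gas phase. The blind forecast of -15.0 kcal/mol for the reaction energy in electronic energy between the separate, relaxed molecules of the two sides at ωB97M-V/def2-TZVP//B3LYP-D3(BJ)/def2-SVP in the gas phase was 1.0 kcal/mol too low, which counts as a hit.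

A chemist planning a reaction will meet this same saddle point quoted in other kinds of energy. With zero-point energy included, the climb stands as a 34.4 kcal/mol barrier in electronic energy with zero-point energy above the reactant at its lowest located minimum at ωB97M-V/def2-TZVP//B3LYP-D3(BJ)/def2-SVP in the gas phase. Going from electronic energy to electronic energy with zero-point energy at B3LYP-D3(BJ)/def2-SVP in the gas phase lowers the barrier, counted from the reactant at its lowest located minimum, by 1.5 kcal/mol. The enthalpy of activation is the difference in heat content between the saddle point and the reactant, vibrations included. Its value here is a 34.1 kcal/mol barrier in enthalpy above the reactant at its lowest located minimum at ωB97M-V/def2-TZVP//B3LYP-D3(BJ)/def2-SVP in the gas phase, and going from electronic energy to enthalpy at B3LYP-D3(BJ)/def2-SVP in the gas phase lowers the barrier, counted from the reactant at its lowest located minimum, by 1.8 kcal/mol. Free energy brings a 36.1 kcal/mol barrier in free energy (harmonic, 1 atm) above the reactant at its lowest located minimum at ωB97M-V/def2-TZVP//B3LYP-D3(BJ)/def2-SVP in the gas phase, and going from electronic energy to free energy (harmonic, 1 atm) at B3LYP-D3(BJ)/def2-SVP in the gas phase moves the barrier, counted from the reactant at its lowest located minimum, by 0.2 kcal/mol, which counts as about the same. Treating the low modes differently brings a 35.4 kcal/mol barrier in free energy (low modes after Grimme, 1 atm) above the reactant at its lowest located minimum at ωB97M-V/def2-TZVP//B3LYP-D3(BJ)/def2-SVP in the gas phase. The other standard state brings a 36.1 kcal/mol barrier in free energy (harmonic, 1 M) above the reactant at its lowest located minimum at ωB97M-V/def2-TZVP//B3LYP-D3(BJ)/def2-SVP in the gas phase and a 35.4 kcal/mol barrier in free energy (low modes after Grimme, 1 M) above the reactant at its lowest located minimum at ωB97M-V/def2-TZVP//B3LYP-D3(BJ)/def2-SVP in the gas phase.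

Next, keep the structures and change the method: on the geometries optimised at B3LYP-D3(BJ)/def2-SVP, the saddle point's and those of the minima on both sides, the barrier in electronic energy above the reactant at its lowest located minimum in the gas phase comes to 31.0 kcal/mol at B3LYP-D3(BJ)/def2-SVP, 29.1 kcal/mol at B3LYP-D3(BJ)/6-31G(d), 36.4 kcal/mol at ωB97X-D/def2-TZVP and 35.9 kcal/mol at ωB97M-V/def2-TZVP. Set against B3LYP-D3(BJ)/def2-SVP, B3LYP-D3(BJ)/6-31G(d)//B3LYP-D3(BJ)/def2-SVP lowers the barrier, counted from the reactant at its lowest located minimum, by 1.9 kcal/mol, both in electronic energy in the gas phase. Set against B3LYP-D3(BJ)/def2-SVP, ωB97X-D/def2-TZVP//B3LYP-D3(BJ)/def2-SVP raises the barrier, counted from the reactant at its lowest located minimum, by 5.5 kcal/mol, both in electronic energy in the gas phase.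

Solvent comes last. Going from the gas phase to a conductor-like polarizable continuum model of toluene at B3LYP-D3(BJ)/def2-SVP, in electronic energy, lowers the barrier, counted from the reactant at its lowest located minimum, by 1.7 kcal/mol. Going from the gas phase to the SMD (solvation model based on density) continuum model of toluene at B3LYP-D3(BJ)/def2-SVP, in electronic energy, lowers the barrier, counted from the reactant at its lowest located minimum, by 1.3 kcal/mol. Going from the gas phase to a conductor-like polarizable continuum model of acetonitrile at B3LYP-D3(BJ)/def2-SVP, in electronic energy, lowers the barrier, counted from the reactant at its lowest located minimum, by 3.2 kcal/mol. Going from the gas phase to the SMD (solvation model based on density) continuum model of acetonitrile at B3LYP-D3(BJ)/def2-SVP, in electronic energy, lowers the barrier, counted from the reactant at its lowest located minimum, by 3.0 kcal/mol.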